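As drawn, the reactant `C=[C:3]([C:1](N)=O)/[CH:6]=[C:9](/N)[CH3:2]` carries a primary amide group on C3, joined through its carbonyl carbon C1. C3 also bears a terminal methylene end and is linked to C6, the only reacting carbon with one hydrogen. C6 is double-bonded to C9, and C9 holds an amino group and the methyl carbon C2, from which H2 is taken. The products are `C=[C:3]=[CH:6][C:9](=[CH2:2])N` and `N[CH:1]=O`. Two bonds are given up and one is made: C2-H2 breaks, C1-C3 breaks, and C1-H2 forms. Within the carbon chain, C2-C9 rises to a double bond, C9-C6 drops to a single bond, and C3-C6 rises to a double bond. The reacting atoms C1, C3, C6, C9, C2 and H2 close a ring of six at the transition state.

What would one expect from these structures alone? The forecaster reasoned that the amino group on C9 would push electron density into the diene and loosen the methyl hydrogens. It reasoned that the amide carbonyl would receive the hydrogen, though the amide nitrogen should temper its appetite. The forecaster thought the exchange of a conjugated diene for a cumulated system and a small amide should pay poorly, so that the barrier should lie in the range it associated with thermal fragmentations of this kind. The forecaster argued that a transition state on such a climb should lie late. It expected the polarization to let C2-H2 change before C1-H2, with the carbon-carbon cleavage to come at the end. The forecaster pictured a path that would run in two stages through one transition state.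

Two conventions are needed for the path itself. On energies, unless something else is named, an energy here is an electronic energy at B3LYP-D3(BJ)/def2-SVP in the gas phase, and a barrier is counted from the minimum at the reactant end of the path. On the bonds, by bond order is meant the Wiberg bond order in the IAO basis, by charge the IAO charge.

Near the reactant end, the things to look at are the distance from H2 to the carbonyl carbon and the length of the bond that holds the amide group on the chain. According to the calculation, 5% into the stretch of the path in which the bonds change, the electronic energy at B3LYP-D3(BJ)/def2-SVP in the gas phase stands at 22.3 kcal/mol above the minimum at the reactant end of the path; C1-H2 is 2.07 Å long (bond order 0.02), C2-H2 is 1.09 Å long (0.92), C1-C3 is 1.75 Å long (0.84).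

The next thing to look at is where H2 stands between its two carbons at the top of the profile, and what remains of the link from C1 to C3. According to the calculation, 60% into that stretch the energy stands at 74.0 kcal/mol; C1-H2 is 1.33 Å long (bond order 0.50), C2-H2 is 1.46 Å long (0.39), C1-C3 is 2.19 Å long (0.30). Where does the saddle point lie? The calculation finds that the transition state lies at 60% of the stretch of the path in which the bonds change. On its position: the blind forecast that the transition state would be late holds: judged by how far the bond changes have come, the transition state is late.

How do the two bonds to H2 compare there? The calculation finds that at the transition state, C2-H2 and C1-H2 are about equally far along. Along the path, C2-H2 reaches half of its change at 58% of the stretch of the path in which the bonds change, and C1-H2 reaches half of its change at 58% of that stretch. On the sequence of the two: the blind forecast that C2-H2 would change before C1-H2 along the path stays open: the calculation does not settle it. For the carbon-carbon bond, C1-C3 reaches half of its change at 50% of the stretch of the path in which the bonds change. The blind forecast that the carbon-carbon cleavage would come at the end does not hold: C1-C3 reaches half of its change before either bond to H2. On the form of the path: the blind forecast that the path would run in two stages does not hold: the path has a single stage.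

There remains the height of the climb. The calculation gives a 74.0 kcal/mol barrier in electronic energy above the minimum at the reactant end of the path at B3LYP-D3(BJ)/def2-SVP in the gas phase. A single-point treatment on the same geometries gives a 79.8 kcal/mol barrier in electronic energy above the minimum at the reactant end of the path at ωB97M-V/def2-TZVP//B3LYP-D3(BJ)/def2-SVP in the gas phase. On the height: the blind forecast of 42.0 kcal/mol for the barrier in electronic energy above the minimum at the reactant end of the path at B3LYP-D3(BJ)/def2-SVP in the gas phase came out 32.0 kcal/mol too low.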